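The reactant `[H]/N=[C:6]1\[NH:4][C:2]1(C(C)(C)O)[CH3:8]` is a ring of three atoms, C2, N4 and C6. C6 carries an exocyclic imine nitrogen. N4 bears one hydrogen. C2 is quaternary and holds, besides its two ring bonds, the methyl carbon C8 and a tertiary carbon that bears two methyl groups and a hydroxy group. The product `[H]/N=[C:6]([CH3:8])/[C:2](C(C)(C)O)=[N:4]/[H]` is an open chain in which C2 and C6 remain bonded to each other and each has a double bond to a nitrogen. Setting the two drawings side by side gives the list of changes. C6-N4 breaks, which opens the ring. C8-C2 breaks and C8-C6 forms, so the methyl group stands on the neighbouring carbon in the product. C2-N4 rises to a double bond. No hydrogen changes its place and no second molecule takes part. The four reacting atoms C8, C2, N4 and C6 form a ring of four atoms at the transition state.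

From the structures alone, the forecaster reasoned that cleavage of the ring bond would leave C6 short of electrons, and that the exocyclic nitrogen could cushion this with its lone pair. It reasoned that N4 would keep the electron pair of the broken bond. The methyl group was expected to shift with its bonding pair toward C6, and N4 was expected to fill the gap left at C2. The forecaster thought that the ring bond would be stretched a good deal at the saddle point while the methyl carbon would still stand fairly close to C2. On the cost, the forecaster argued that opening of the small ring and the conjugation of the product should help, but that a methyl shift without a developed cation should be expensive.

The geometry of the saddle point comes next. The calculation gives C8-C6 at 2.11 Å and C8-C2 at 1.85 Å and C6-N4 at 2.37 Å at the transition state. On the migrating methyl group's old bond: the forecast of 1.95 Å for C8-C2 is 0.10 Å longer than the calculated value and counts as a hit. On the ring bond: the forecast of 2.15 Å for C6-N4 is 0.22 Å shorter than the calculated value.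

Distances alone do not say what share of its change each bond has made, and for that question the bond orders are needed; the charges are IAO charges and the bond orders are of Wiberg's kind, in the IAO basis, at B3LYP-D3(BJ)/def2-SVP on the data set's geometries. For the ring bond the calculation gives a C6-N4 bond order of 0.19 at the transition state, and C6-N4 stands at 84% of its change in bond order. For the two bonds of the methyl carbon, C8-C2 stands at 48% of its change in bond order, and C8-C6 stands at 32% of its change in bond order. On the two breaking bonds: the blind forecast that C6-N4 would be further along than C8-C2 at the transition state holds: at the transition state, C8-C2 is less advanced than C6-N4. The bond that becomes the second imine shows a C2-N4 bond order of 1.43 at the transition state. Where does the electron pair of the opened ring bond sit? The calculation places a charge of -0.68 e on N4 and a charge of 0.26 e on C6. As to the position of the saddle point between the two sides, on average the three forming and breaking bonds stand at 55% of their change in bond order, and the saddle point is central.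

Only now the energies, for which a convention is needed: energies are given in electronic energy at B3LYP-D3/TZVP in the gas phase, unless something else is named, and a barrier is counted from the reactant as the data set optimised it on its own. Bond orders and charges are ours, at B3LYP-D3(BJ)/def2-SVP on the geometries of the RGD1 data set; the energies are that set's own, at B3LYP-D3/TZVP; the set assigned the saddle point to this reaction with a trained classifier, and it reports no path followed from it at a DFT level. For the opening of the ring with the methyl shift the calculation gives a barrier in electronic energy at B3LYP-D3/TZVP in the gas phase (above the reactant as the data set optimised it on its own) that comes to 64.3 kcal/mol. On the height of the barrier: the blind forecast of 38.0 kcal/mol for the barrier in electronic energy at B3LYP-D3/TZVP in the gas phase (above the reactant as the data set optimised it on its own) lies 26.3 kcal/mol under the calculated value. The comparison of the open-chain product with the ring comes out as a -19.9 kcal/mol reaction energy in electronic energy at B3LYP-D3/TZVP in the gas phase (between the molecules of the two sides, each as the data set optimised it on its own). For the back reaction, which closes the ring again, the calculation gives a reverse barrier in electronic energy at B3LYP-D3/TZVP in the gas phase (above the product as the data set optimised it on its own) that comes to 84.2 kcal/mol.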